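I start with what is drawn. One reactant is `COc1cccc([C:7]2=[C:4](C(F)(F)F)[CH2:8][C:2](=[O:3])[CH2:1]2)c1`, the other `N#CC[C:7]1=[C:4](C(F)(F)F)[CH2:8][C:2](=[O:3])[CH2:1]1`. Each has a five-membered ring. Going round it I meet C7, C4, C8, C2 and C1. C2 carries the carbonyl oxygen O3, with C1 and C8 on either side of it. C4 and C7 share the ring double bond. A trifluoromethyl group sits on C4 in both. The group on C7 is what differs: 3-methoxyphenyl in one member, cyanomethyl in the other.

Now the reaction. The 3-methoxyphenyl member runs as `COc1cccc([C:7]2=[C:4](C(F)(F)F)[CH2:8][C:2](=[O:3])[CH2:1]2)c1>>COc1cccc([C:7]([C:4](C(F)(F)F)=[CH2:8])=[CH2:1])c1.[C-:2]#[O+:3]`. C1-C2 breaks. C8-C2 breaks. C2 leaves with O3 as carbon monoxide. C8-C4 rises to a double bond, C7-C1 rises to a double bond, C2-O3 rises to a triple bond, and C4-C7 drops to a single bond. The changed group therefore stands on a reacting atom. C7 is bonded to C1 and has no bond to C8.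

What should the group do? The forecaster pictured a diene growing along the four remaining carbons. The forecaster reasoned that a group on C7 could stabilise this by conjugating with the new pi system. The forecaster thought the aryl ring would do that. It reasoned that the methoxy group should add donor character against the trifluoromethyl group, which is probably mistaken, as a meta methoxy group cannot donate to C7 by resonance. The forecaster argued that the cyanomethyl group could not conjugate, and that its cyano group would add to the pull of the trifluoromethyl group. It expected the aryl ring to be partly conjugated already in the reactant, which would limit the net effect. The forecaster expected the lower barrier for the 3-methoxyphenyl member and guessed the size of the gap.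

Barriers are counted from the reactant at its lowest located minimum; unless something else is named they are given in electronic energy, in the gas phase, at ωB97M-V/def2-TZVP//B3LYP-D3(BJ)/def2-SVP. On the order of the two members: the blind forecast that the 3-methoxyphenyl member would have the lower barrier does not hold: the barrier in electronic energy above the reactant at its lowest located minimum at ωB97M-V/def2-TZVP//B3LYP-D3(BJ)/def2-SVP in the gas phase for the cyanomethyl member, 55.4 kcal/mol, is lower than that for the 3-methoxyphenyl member, 56.8 kcal/mol. The blind forecast of 1.5 kcal/mol for the gap by which the 3-methoxyphenyl member would lie below the other, both barriers taken in electronic energy above the reactant at its lowest located minimum at ωB97M-V/def2-TZVP//B3LYP-D3(BJ)/def2-SVP in the gas phase, came out 2.9 kcal/mol too large.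

I set the two members side by side once more. The barrier in electronic energy above the reactant at its lowest located minimum at ωB97M-V/def2-TZVP//B3LYP-D3(BJ)/def2-SVP in the gas phase of the cyanomethyl member lies 1.4 kcal/mol below that of the 3-methoxyphenyl member.

Next I go to the transition state of each member. Bond orders are Wiberg bond orders in the IAO basis, at B3LYP-D3(BJ)/def2-SVP. The group stands on C7. C7 is bonded to C1. The next bond to ask about is C1-C2, with C8-C2 as its partner. I take one member at a time. C1-C2 and C8-C2 are about equally far along at the transition state of the 3-methoxyphenyl member. I turn to the other member. At the transition state of the cyanomethyl member, C1-C2 and C8-C2 are about equally far along.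

Now the pair as a whole. The two members are about the same in the mean share of their change in bond order that the two breaking bonds have made, the share of its change in bond order that C8-C2 has made, the share of its change in bond order that C1-C2 has made and the synchronicity, all at the transition state. Where does each saddle point sit between its two ends? The transition state is central in both members.

Where does the step end? The 3-methoxyphenyl member ends at `C=C(C(=C)C(F)(F)F)c1cccc(OC)c1` with carbon monoxide, the cyanomethyl member at `C=C(CC#N)C(=C)C(F)(F)F` with carbon monoxide. The reaction energy in electronic energy between the separate, relaxed molecules of the two sides at ωB97M-V/def2-TZVP//B3LYP-D3(BJ)/def2-SVP in the gas phase for the 3-methoxyphenyl member, 26.3 kcal/mol, and that for the cyanomethyl member, 25.4 kcal/mol, are about the same.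

One last look at the barriers. The barrier in electronic energy above the reactant at its lowest located minimum at B3LYP-D3(BJ)/def2-SVP in the gas phase for the 3-methoxyphenyl member, 55.9 kcal/mol, is higher than that for the cyanomethyl member, 53.7 kcal/mol.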